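Begin at the reactant end of the path, where no bond has started to change and two separate molecules are present. The step as drawn is `O=c1o[cH:1][cH:4][c:2](C(F)(F)F)[cH:9]1.CC(=O)[C:6]#[CH:3]>>CC(=O)[C:6]1=[CH:3][C@@H:9]2C(=O)O[C@H:1]1[CH:4]=[C:2]2C(F)(F)F`. As drawn, from left to right, this step is a Diels-Alder reaction of a 2-pyrone with an alkyne.

The pyrone, `O=c1o[cH:1][cH:4][c:2](C(F)(F)F)[cH:9]1`, is a ring of five carbons and one oxygen. Going round it from the ring oxygen, one meets C1, C4, C2, C9 and then the carbonyl carbon of the lactone, which closes the ring back to that oxygen. C1, C4 and C9 each carry one hydrogen, and C2 bears the trifluoromethyl group. Written with alternating bonds, the ring has its double bonds at C4-C1 and C9-C2. These four carbons make up the diene, with C1, bonded to the ring oxygen, at one end and C9, bonded to the carbonyl carbon, at the other.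

The alkyne, `CC(=O)[C:6]#[CH:3]`, has its triple bond between C3 and C6. C3 is the terminal carbon and carries a hydrogen, and C6 bears the acetyl group.

Two bonds form in this step. C9-C3 joins the ring carbon next to the lactone carbonyl to the terminal alkyne carbon, and C1-C6 joins the ring carbon next to the ring oxygen to the alkyne carbon with the acetyl group. At these new bonds, C1 bears the ring oxygen, C9 bears the carbonyl carbon and has C2 with its trifluoromethyl group beside it, C6 bears the acetyl group and C3 bears a hydrogen. Within the diene, C4-C1 drops to a single bond, C9-C2 drops to a single bond and C2-C4 rises to a double bond. C3-C6 goes from a triple bond to a double bond. The lactone link stays in place, with the ring oxygen still bonded to C1 and to the carbonyl carbon.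

The product, `CC(=O)[C:6]1=[CH:3][C@@H:9]2C(=O)O[C@H:1]1[CH:4]=[C:2]2C(F)(F)F`, is a bridged bicycle with C1 and C9 as its bridgeheads, each carrying one hydrogen. Three bridges of two atoms each run between them: the ring oxygen with the carbonyl carbon, C4 with C2, and C3 with C6. The trifluoromethyl group stands on C2, next to bridgehead C9, and the acetyl group stands on C6, next to bridgehead C1.

Energies are electronic, at B3LYP-D3(BJ)/def2-SVP in the gas phase, counted from the complex of the two partners; how far a bond has come means the share made of its change in Wiberg bond order between the path's two ends. The step has a barrier of 23.2 kcal/mol and a reaction energy of -35.9 kcal/mol. The saddle point in numbers: C9-C3 2.12 Å (bond order 0.39) and C1-C6 2.32 Å (bond order 0.27). At the saddle point the two forming bonds have come 33% of their way on the mean; its class, 157 steps computed alike, has a median of 33%, with eight of ten from 31% to 35%: this step lies inside that span. Up to a reaction energy of -31.9 kcal/mol, their median, these steps make up the more downhill half, with saddle points at a median of 32%; the other half at 34%: in this class the bonds have come less far at the saddle points of the more downhill steps; this step is of the more downhill half. Over 154 classes computed alike the classes' saddle points lie at a median of 26% in the most downhill third of the classes, by their median reaction energies (-108.0 kcal/mol to -35.0 kcal/mol), of 39% in the middle third and of 51% in the third at the uphill end (-10.0 kcal/mol to +38.3 kcal/mol); this step's class, at -31.9 kcal/mol, stands in the middle third; for related steps textbooks know this direction, the more downhill the earlier the saddle point, as the Hammond postulate. A next step of this step's class has 2 points to allow for around the class's median: eight of ten or more of its steps keep within that; less far the more downhill that next step is.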